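Start with the drawing: `CC[C@@:2]1(c2cc(F)cc(F)c2)[CH2:8][C:1](=O)[O:6]1>>CC[C:2](c1cc(F)cc(F)c1)=[CH2:8].O=[C:1]=[O:6]`. C2 carries an ethyl group and a difluorophenyl ring, with a fluorine on each meta position of that ring, and its two remaining bonds go to C8 and O6. As drawn, from left to right, this step is a loss of carbon dioxide from a beta-lactone ([2+2] cycloreversion to an alkene).

The reactant has a four-membered ring. Going round it, the members are C2, C8, C1 and O6, and O6 is bonded back to C2. C8 is a plain methylene carbon: two hydrogens, no substituent, with C2 on one side and C1 on the other. C1 is the carbonyl carbon, with its exocyclic oxygen double-bonded and single bonds to C8 and O6. O6 is the ring oxygen, singly bonded to C1 and C2. C2 has no hydrogen, and its four different groups make it the one stereocentre in the molecule. The whole thing is neutral, with no formal charge on any atom.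

Now the changes, left to right. Two bonds break, C8-C1 and C2-O6, and these are opposite edges of the ring. No bond forms between atoms that start out apart. C8-C2 rises to a double bond, and O6-C1 rises to a double bond. So all four ring bonds change, and one molecule gives two neutral molecules. No hydrogen changes its atom.

New on the right: a double bond from C2 to a methylene end at C8, and a second double-bonded oxygen on C1, which is now the carbon of carbon dioxide. C2 has three substituents now, so the drawn stereocentre is gone. The ethyl group and the difluorophenyl ring stay on C2 throughout.

B3LYP-D3(BJ)/def2-SVP for energies, geometries and harmonic frequencies alike, an ideal gas at 298.15 K and 1 atm; in this class one molecule passes through the saddle point, and barriers count from the reactant at its lowest located minimum. A Gibbs free energy of activation adds to the electronic barrier the changes in zero-point energy, thermal enthalpy and, times minus the temperature, entropy. In electronic energy 34.0 kcal/mol, in free energy 30.6 kcal/mol: this reaction's correction comes to -3.4 kcal/mol. The entropy term alone comes to -1.5 kcal/mol: a single molecule keeps its translation and nearly all its rotation on the way to the saddle point. In the 170 reactions counted for this class the median correction is -2.9 kcal/mol, four in five from -3.4 kcal/mol to -2.3 kcal/mol; here it lies at the lower end of that range. For a further reaction of the class: its electronic barrier less 2.9 kcal/mol, margin 0.6 kcal/mol: enough in at least four of five counted reactions. What the median correction gives here, 31.1 kcal/mol, misses the computed 30.6 kcal/mol by 0.5 kcal/mol: inside the margin.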